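`CC(=O)[C:5](/[CH:4]=[CH:2]\[CH:9]=[CH2:1])=[CH2:6]`

Reading the reactant from its substituents: the chain carries one group, an acetyl group, and it stands on C5. C5 also bears the methylene end C6 through a double bond. C4, the neighbour of C5 along the chain, bears one hydrogen, as do C2 and C9. C1 is the other methylene end, with two hydrogens. The step as drawn: `CC(=O)[C:5](/[CH:4]=[CH:2]\[CH:9]=[CH2:1])=[CH2:6]>>CC(=O)[C:5]1=[CH:4][CH:2]=[CH:9][CH2:1][CH2:6]1`. The step drawn here, read from left to right, is a 6 pi electrocyclic ring closure.

The reactant is an open chain of six carbons in the sequence C6, C5, C4, C2, C9, C1. As drawn, it has three carbon-carbon double bonds, C5-C6, C2-C4 and C1-C9, joined by the single bonds C4-C5 and C2-C9. The double bond C2-C4 is drawn with C5 and C9 on the same side of it. The acetyl group hangs off the chain at C5, and none of its bonds stands among those that change. Reactant and product are isomers: neither side has a formal charge, and nothing leaves.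

C1-C6 is the new bond, and it forms between the two methylene ends. C5-C6 drops to a single bond, as do C2-C4 and C1-C9. C4-C5 rises to a double bond, and so does C2-C9. One bond forms, none breaks, and the other five change order.

What is new in the product is a six-membered ring, closed by C1-C6. C1 and C6 are now neighbouring ring methylene carbons, and C5 bears the acetyl group on a ring double bond.

Barriers from the reactant at its lowest located minimum, in electronic energy, in the gas phase, on geometries optimised at B3LYP-D3(BJ)/def2-SVP. From B3LYP-D3(BJ)/def2-SVP to B3LYP-D3(BJ)/def2-TZVP this step's barrier goes from 22.3 kcal/mol to 23.0 kcal/mol: by +0.7 kcal/mol. For that change the class's median is +0.6 kcal/mol over 171 steps computed alike; eight of ten lie between +0.1 kcal/mol and +1.0 kcal/mol; this step lies inside that span. The barrier at B3LYP-D3(BJ)/def2-SVP with the class's median added came within 0.5 kcal/mol of the barrier at B3LYP-D3(BJ)/def2-TZVP in eight of ten or more of these steps: allow for as much on a next step of the class. Held against this step: the sum, 22.9 kcal/mol, lies 0.1 kcal/mol from the barrier at B3LYP-D3(BJ)/def2-TZVP, 23.0 kcal/mol: inside the allowance.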